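`C[C@@H:5](c1ccc(F)cc1)[CH2:8][O:1][CH:7]=[O:2]`

One bond has to be made, H5-O2, and two have to be broken, H5-C5 and C8-O1, in `C[C@@H:5](c1ccc(F)cc1)[CH2:8][O:1][CH:7]=[O:2]>>C[C:5](c1ccc(F)cc1)=[CH2:8].[O:1]=[CH:7][OH:2]`. As drawn, from left to right, this step is an ester pyrolysis (syn elimination of an acid from a carboxylic or carbonic ester).

What is the reactant? It is a formate ester, `C[C@H:5]([CH2:8][O:1][CH:7]=[O:2])c1ccc(F)cc1`. O1 is the ester oxygen, bonded to the methylene carbon C8 on one side and to the formyl carbon C7 on the other. C7 carries a hydrogen of its own and the carbonyl oxygen O2. Beside the methylene stands C5, a stereocentre as drawn, which bears a methyl group, a para-fluorophenyl group, C8 and H5.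

Which atoms does the step touch? Six of them: H5, C5, C8, O1, C7 and O2. The methyl group and the para-fluorophenyl group on C5 stand unchanged in the product, and the hydrogen on C7 stays on C7. At the saddle point the reacting atoms form a ring of six atoms, running from C5 through C8, O1, C7 and O2 to H5 and back to C5.

Where does H5 go? It leaves carbon for oxygen: H5-C5 breaks and H5-O2 forms. C8-O1 breaks as well, in the same step, and C8 stays bonded to C5.

What is new in the products? The alkene `[CH2:8]=[C:5](C)c1ccc(F)cc1` has a new double bond: C5-C8 rises to a double bond, C8 is now a terminal methylene, and C5 is a stereocentre no more. The other product is formic acid, `[O:1]=[CH:7][OH:2]`: O1-C7 rises to a double bond, C7-O2 drops to a single bond, and O2 now bears the former H5.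

Gas phase, electronic energies, barriers from the reactant at its lowest located minimum; the geometries come from B3LYP-D3(BJ)/def2-SVP. From B3LYP/def2-SVP to B3LYP-D3(BJ)/def2-SVP this step's barrier goes from 49.2 kcal/mol to 49.1 kcal/mol: by -0.1 kcal/mol. Of its class 151 steps are computed alike: for them that move has a median of -0.2 kcal/mol, and eight of ten lie between -1.1 kcal/mol and +0.7 kcal/mol: this step lies inside that span. Between B3LYP/def2-SVP and B3LYP-D3(BJ)/def2-SVP the class's median move is small, -0.2 kcal/mol: on a next step of this class computed alike it is the allowance that counts: 0.9 kcal/mol around the barrier at B3LYP/def2-SVP with the median added, as in eight of ten or more of these steps. For this step the sum is 49.0 kcal/mol and the barrier at B3LYP-D3(BJ)/def2-SVP 49.1 kcal/mol: 0.1 kcal/mol apart, within the allowance; taken as it is, the barrier at B3LYP/def2-SVP misses that at B3LYP-D3(BJ)/def2-SVP by 0.1 kcal/mol; this step is one of the 151 steps counted.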